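Two bonds have to break in `N#CC[C@H:7]1[CH2:4][CH2:8][C:3]1=O>>N#CC[CH:7]=[C:3]=O.[CH2:4]=[CH2:8]`: C7-C4 and C8-C3. As drawn, from left to right, this step is a [2+2] cycloreversion of a cyclobutanone to a ketene and an alkene. The cyclobutanone `N#CC[C@H:7]1[CH2:4][CH2:8][C:3]1=O` has a four-membered ring that runs from C3 through C7, C4 and C8 back to C3. C3 is the carbonyl carbon, bonded to the oxygen and to both C7 and C8. C7 carries one hydrogen and a cyanomethyl group and is the one stereocentre drawn; C4 and C8 are methylene carbons. In the ketene `N#CC[CH:7]=[C:3]=O`, C7-C3 rises to a double bond, and C3 stands between C7 and the oxygen with a double bond on each side. C7 is no stereocentre there. In the alkene `[CH2:4]=[CH2:8]`, which is ethene, C4-C8 rises to a double bond between two methylene ends. The level is B3LYP-D3(BJ)/def2-SVP throughout, and the kind of energy is electronic; the structures are the gas-phase ones throughout, and a solvent model is laid on them in single-point calculations; every barrier is taken from the reactant at its lowest located minimum. This step has a barrier of 49.4 kcal/mol in a conductor-like polarizable continuum model of acetonitrile and one of 50.3 kcal/mol in the SMD (solvation model based on density) continuum model of acetonitrile, and the shift is +0.9 kcal/mol. Taking the 53 counted steps of the class together, the median of the shifts is +1.1 kcal/mol, and +0.8 kcal/mol to +1.4 kcal/mol is the span of eight in ten; this step, itself counted, lies within that span. Should a further step of the class come up, add 1.1 kcal/mol to the value in the conductor-like model of acetonitrile, and the result estimates that step's barrier in the SMD model of acetonitrile, the margin being 0.3 kcal/mol, the span's greatest distance from the median; the margin takes up the spread of the shift: how near a continuum model comes to a real solvent is another matter. Carried out on this step, the rule gives 49.4 kcal/mol plus 1.1 kcal/mol, that is 50.5 kcal/mol, and the calculation in the SMD model of acetonitrile has 50.3 kcal/mol, so that 0.2 kcal/mol lies between the two, inside the margin; without the 1.1 kcal/mol of the rule the gap is 0.9 kcal/mol.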